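`[CH3:5][OH:9].COC[C:4](c1ccccc1Cl)=[O:6]`

The carbonyl carbon C4 of `COC[C:4](c1ccccc1Cl)=[O:6]` sits between two groups: a benzene ring with chlorine on the ring carbon next to the point of attachment, and a methylene that bears a methoxy group. O6 is the carbonyl oxygen, double-bonded to C4 and carrying no hydrogen. The other molecule, `[CH3:5][OH:9]`, is methanol: C5 bears three hydrogens, H5 among them, and the hydroxyl oxygen O9, which carries H9. Beyond these atoms, methanol has no further group. The step as drawn is `[CH3:5][OH:9].COC[C:4](c1ccccc1Cl)=[O:6]>>[CH2:5]=[O:9].COC[C@@H:4](c1ccccc1Cl)[OH:6]`. As drawn, from left to right, this step is an uncatalysed transfer of two hydrogens from an alcohol to a carbonyl group.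

The two hydrogens start on neighbouring atoms of methanol and end on the two atoms of the carbonyl group. H5 passes from carbon to carbon: H5-C5 breaks and H5-C4 forms. H9 passes from oxygen to oxygen: O9-H9 breaks and H9-O6 forms. Two bonds therefore form and two break. Between the heavy atoms, C5-O9 rises to a double bond and C4-O6 drops to a single bond. The chlorine, the benzene ring and the methoxy group appear unchanged on both sides of the drawn equation. One product is formaldehyde, `[CH2:5]=[O:9]`, in which C5 keeps two hydrogens and is double-bonded to O9. The other is the secondary alcohol `COC[C@H:4]([OH:6])c1ccccc1Cl`, in which C4 now bears the former H5 and the hydroxyl oxygen O6 carries the former H9. C4 is now a stereocentre, drawn as one enantiomer.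

Counted from the separated molecules: electronic energies, gas phase, geometries from B3LYP-D3(BJ)/def2-SVP throughout. This step's barrier is 30.4 kcal/mol at M06-2X/def2-TZVP and 31.4 kcal/mol at ωB97M-V/def2-TZVP: it moves by +1.0 kcal/mol. For that change the class's median is +1.3 kcal/mol over 92 steps computed alike; eight of ten lie between +0.9 kcal/mol and +1.6 kcal/mol; this step lies inside that span. The barrier at M06-2X/def2-TZVP with the class's median added came within 0.4 kcal/mol of the barrier at ωB97M-V/def2-TZVP in eight of ten or more of these steps: allow for as much on a next step of the class. This step's own sum, 31.7 kcal/mol, misses its barrier at ωB97M-V/def2-TZVP by 0.3 kcal/mol: within the allowance; taken as it is, the barrier at M06-2X/def2-TZVP misses that at ωB97M-V/def2-TZVP by 1.0 kcal/mol; this step is itself among the 92 steps counted.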